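`FC[C:7](CF)=[O+:4][O-:9].Clc1ccccc1C[OH:3]`

The bonds to be made are C7-O3 and O9-H3, and the bond to be broken is O3-H3, in the reaction `FC[C:7](CF)=[O+:4][O-:9].Clc1ccccc1C[OH:3]>>FC[C:7](CF)([O:4][OH:9])[O:3]Cc1ccccc1Cl`. As drawn, from left to right, this step is an addition of the O-H bond of a single water or alcohol molecule across a carbonyl oxide, computed in the gas phase. On the left, C7 carries two fluoromethyl groups and a double bond to O4; O4 bears a formal positive charge and is joined to O9, which bears a formal negative charge and ends the chain. The second molecule is an alcohol: O3 holds H3 and a methylene group, and that methylene group is attached to a benzene ring with a chlorine atom on the neighbouring ring carbon. On the right, both formal charges are gone. C7 now has four single bonds, to the two fluoromethyl carbons, to O4 and to O3, so C7-O4 drops to a single bond. H3 thus passes from O3 to O9, and O3 ends up bonded to C7. The chlorinated ring and the two fluoromethyl groups appear unchanged on both sides as drawn. What the drawing leaves open is where the transition state lies, how high it stands and how the bonds change relative to one another.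

Following the path calls for a reference for energies and for bonds. What follows is electronic energy at B3LYP-D3(BJ)/def2-SVP in the gas phase, with each barrier counted from the complex of the two partners, wherever nothing else is named. Bond orders are Wiberg bond orders in the IAO basis. The atoms to watch are C7, O3, O9 and H3. 1% of the way along the stretch of the path in which the bonds change, the electronic energy at B3LYP-D3(BJ)/def2-SVP in the gas phase lies 7.5 kcal/mol above the complex of the two partners; C7-O3 measures 2.32 Å (bond order 0.11), O9-H3 measures 1.72 Å (0.14), O3-H3 measures 1.00 Å (0.73). Where along this stretch does the transition state lie? 32% of the stretch of the path in which the bonds change lies before the transition state. How high does it stand? The saddle point carries a barrier of 10.1 kcal/mol at B3LYP-D3(BJ)/def2-SVP in the gas phase, in electronic energy, above the complex of the two partners. Beside that value stands a barrier of 10.6 kcal/mol at ωB97M-V/def2-TZVP//B3LYP-D3(BJ)/def2-SVP in the gas phase, in electronic energy, above the complex of the two partners. Is this position early or late when judged by the bonds themselves? Early or late is judged here by the bond orders: on average the three forming and breaking bonds have come 26% of their way at the transition state (early under 40%, late over 60%), which makes it early; the place on the way, in per cent of the stretch, is a second measure. And what do C7-O3, O9-H3 and O3-H3 measure at the saddle point? 32% of the way along the stretch of the path in which the bonds change, the electronic energy at B3LYP-D3(BJ)/def2-SVP in the gas phase lies 10.1 kcal/mol above the complex of the two partners; C7-O3 measures 2.02 Å (bond order 0.33), O9-H3 measures 1.43 Å (0.30), O3-H3 measures 1.09 Å (0.58).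

Do O9-H3 and O3-H3 change one after the other? Along the path O9-H3 and O3-H3 change together. At the transition state, which of these two stands further along? O9-H3 and O3-H3 are about equally far along at the transition state. And where does each of the three bonds pass its midpoint? C7-O3 is half changed at 42% of the stretch of the path in which the bonds change; O9-H3 is half changed at 41% of that stretch; O3-H3 is half changed at 41% of that stretch. The path runs in one stage.

Now back to C7, O3, O9 and H3. 97% of the way along the stretch of the path in which the bonds change, the electronic energy at B3LYP-D3(BJ)/def2-SVP in the gas phase lies 23.6 kcal/mol below the complex of the two partners; C7-O3 measures 1.44 Å (bond order 0.92), O9-H3 measures 0.98 Å (0.80), O3-H3 measures 1.84 Å (0.07). From the point at 97% of that stretch the energy has 5.1 kcal/mol yet to fall to the minimum at the product end of the path. The step carries a -28.7 kcal/mol reaction energy at B3LYP-D3(BJ)/def2-SVP in the gas phase, in electronic energy, between the minima at the two ends of the path.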